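In `C[CH2:5][OH:9].COC(=O)c1ccc([N:3]=[CH2:8])cc1>>C[CH:5]=[O:9].COC(=O)c1ccc([NH:3][CH3:8])cc1`, C5 of the alcohol carries a methyl group and the oxygen O9, while H5 stands on C5 and H9 on O9. The imine nitrogen N3 carries a benzene ring with a methyl ester group para to it, and C8 at the other end of the double bond is a methylene end. Two bonds to hydrogen form, H5-C8 and H9-N3, and two break, H5-C5 and O9-H9. As drawn, C5-O9 rises to a double bond and C8-N3 drops to a single bond. The step drawn here, read from left to right, is an uncatalysed transfer of two hydrogens from an alcohol to an imine.

The forecaster judged that the carbon-hydrogen bond would have to bend and partly break in a cyclic transition state with little charge stabilisation. It reasoned that the hydroxyl proton moving to the nitrogen should help, but that the cyclic arrangement would remain unfavourable. The forecaster reasoned that taking two hydrogens from the alcohol would be costly, and that adding them across the carbon-nitrogen double bond would be favourable by a larger amount. It expected a downhill reaction on balance.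

How high does the step climb? Unless something else is named, an energy here is an electronic energy at ωB97M-V/def2-TZVP on geometries from B3LYP-D3(BJ)/def2-SVP in the gas phase and a barrier is counted from the separated molecules. The calculation finds a barrier that comes to 26.8 kcal/mol above the separated molecules, in electronic energy at ωB97M-V/def2-TZVP//B3LYP-D3(BJ)/def2-SVP in the gas phase. The blind forecast of 34.0 kcal/mol for the barrier in electronic energy above the separated molecules at ωB97M-V/def2-TZVP//B3LYP-D3(BJ)/def2-SVP in the gas phase was 7.2 kcal/mol too high.

The separated molecules are one zero of the count, and the complex that the two molecules form is another. The same saddle point also carries a barrier that comes to 33.5 kcal/mol above the complex of the two partners, in electronic energy at ωB97M-V/def2-TZVP//B3LYP-D3(BJ)/def2-SVP in the gas phase. Counted from the complex of the two partners the barrier in electronic energy at B3LYP-D3(BJ)/def2-SVP in the gas phase is 11.5 kcal/mol higher than counted from the separated molecules. The depth of the complex is no sharp number here: in a double-zeta basis close partners borrow each other's basis functions, and that lowers both the complex and the transition state by a few kcal/mol against the separated molecules.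

The method is the next thing to vary, with the structures held fixed. Level after level on the same structures (the saddle point and the minima on both sides, from B3LYP-D3(BJ)/def2-SVP), the barrier in electronic energy above the separated molecules in the gas phase reads 15.5 kcal/mol at B3LYP-D3(BJ)/def2-SVP, 26.5 kcal/mol at M06-2X/6-311+G(d,p), 26.6 kcal/mol at M06-2X/def2-TZVP, 13.5 kcal/mol at PBE0-D3(BJ)/def2-SVP and 26.8 kcal/mol at ωB97M-V/def2-TZVP. The shifts against the level of the geometries can be read one at a time. Going from B3LYP-D3(BJ)/def2-SVP to M06-2X/6-311+G(d,p)//B3LYP-D3(BJ)/def2-SVP, in electronic energy in the gas phase, raises the barrier, counted from the separated molecules, by 11.0 kcal/mol. Next, going from B3LYP-D3(BJ)/def2-SVP to M06-2X/def2-TZVP//B3LYP-D3(BJ)/def2-SVP, in electronic energy in the gas phase, raises the barrier, counted from the separated molecules, by 11.1 kcal/mol. In the opposite direction, going from B3LYP-D3(BJ)/def2-SVP to PBE0-D3(BJ)/def2-SVP//B3LYP-D3(BJ)/def2-SVP, in electronic energy in the gas phase, lowers the barrier, counted from the separated molecules, by 2.0 kcal/mol.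

Where does the step lead? The step has a reaction energy that comes to -13.5 kcal/mol between the separate, relaxed molecules of the two sides, in electronic energy at ωB97M-V/def2-TZVP//B3LYP-D3(BJ)/def2-SVP in the gas phase. The blind forecast of -6.0 kcal/mol for the reaction energy in electronic energy between the separate, relaxed molecules of the two sides at ωB97M-V/def2-TZVP//B3LYP-D3(BJ)/def2-SVP in the gas phase was 7.5 kcal/mol too high. The path has a reaction energy that comes to -13.7 kcal/mol between the minima at the two ends of the path, in electronic energy at ωB97M-V/def2-TZVP//B3LYP-D3(BJ)/def2-SVP in the gas phase. Its two ends also have a reaction energy that comes to -14.9 kcal/mol between the minima at the two ends of the path, in electronic energy at B3LYP-D3(BJ)/def2-SVP in the gas phase.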